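Look at what sits on the reacting atoms in `CC(=O)[N-:5][N+:6](C)=[CH2:3].C[C:4]#[C:2]C=O>>CC(=O)[N:5]1[N:6](C)[CH2:3][C:4](C)=[C:2]1C=O`. The left-hand partner, `[CH2:3]=[N+:6](C)[N-:5]C(C)=O`, offers a run of three atoms: the methylene end C3, double-bonded to N6, and then N5, singly bonded to N6. N6 carries a methyl group and the formal positive charge. N5 carries an acetyl group and the formal negative charge. C3 carries two hydrogens and no other group. The other partner, `C[C:4]#[C:2]C=O`, has its reacting atoms in a carbon-carbon triple bond, C4-C2. C4 carries a methyl group, and C2 carries the aldehyde group. Neither end of that triple bond has a hydrogen on it, and the group on each end is what tells the two ends apart.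

A synthetic chemist pairs up the ends, and the product `CC(=O)[N:5]1[C:2](C=O)=[C:4](C)[CH2:3][N:6]1C` shows the pairing. The methylene end C3 is joined to C4, the carbon with the methyl group, and N5 is joined to C2, the carbon with the aldehyde. In bond terms, C3-C4 forms and N5-C2 forms. C3-N6 drops to a single bond. C4-C2 is a triple bond in the reactant and a double bond in the product.

Going round the product from N5 gives N6, C3, C4, C2 and back to N5. That ring has five members, two nitrogens and three carbons. The bond between the two nitrogens is present on both sides of the arrow, and the acetyl group and both methyl groups stay where they were. The aldehyde group stays on C2, which is now a ring carbon. The product carries no formal charges, and every atom of both partners ends up in it.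

Each number in a solvent rests on single points at the gas-phase geometries, in electronic energy at B3LYP-D3(BJ)/def2-SVP, and is set against the gas phase; the barrier is counted from the complex of the two partners; up to 0.5 kcal/mol counts as about the same. The calculation finds a barrier of 9.6 kcal/mol in the gas phase. In acetonitrile the conductor-like model raises the barrier by 1.3 kcal/mol and SMD raises it by 1.2 kcal/mol. In toluene the conductor-like model raises the barrier by 0.6 kcal/mol and SMD raises it by 0.5 kcal/mol: the second counts as about the same as in the gas phase. In the conductor-like model the barrier comes out 0.7 kcal/mol higher in acetonitrile than in toluene. Charges are IAO charges. The labelled atoms are the methylene carbon C3, the triple-bond carbons C4 and C2, and the nitrogens N5 and N6; at them C3-C4 and N5-C2 form, C3-N6 drops to a single bond, and C4-C2 goes from triple to double. The labelled atoms bear 0.19 e less charge, whatever its sign, at the transition state than at the reactant end of the path. Take 100 steps computed alike whose labelled atoms bear over 0.10 e less charge, signs aside, at the transition state: acetonitrile in the conductor-like model lowers the barrier in 31 of them, leaves it about the same in 36 and raises it in 33; this step is among the 33 with the higher barrier; in SMD acetonitrile raises this step's barrier.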